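The bonds to be made and broken are best named on the labelled reaction, `COc1ccc([CH:5]=[N+:1]=[N-:4])cc1.CS[CH:3]=[CH2:9]>>COc1ccc([C@@H:5]2[N:1]=[N:4][CH2:9][C@H:3]2SC)cc1`. Two bonds form, C5-C3 and N4-C9, each joining an atom of one partner to an atom of the other. No connection between two atoms is lost. C5-N1, a double bond as drawn in the diazo compound, drops to a single bond, and C3-C9, the double bond of the alkene, drops to a single bond. N1-N4 is drawn as a double bond on both sides of the arrow. The two partners are `COc1ccc(C=[N+]=[N-])cc1` and `C=CSC`, and the product is `COc1ccc([C@@H]2N=NC[C@H]2SC)cc1`. As drawn, from left to right, this step is a 1,3-dipolar cycloaddition of a diazo compound to an alkene.

The diazo compound supplies a chain of three atoms, C5, N1 and N4, in that sequence. C5 is the carbon end: it bears one hydrogen and a phenyl ring whose para position carries a methoxy group. N1 is the central nitrogen, formally positive as drawn, and it bears no substituent. N4 is the terminal nitrogen, formally negative as drawn, and it bears no substituent either. The alkene supplies two atoms. C3 bears one hydrogen and a methylthio group, attached through sulfur, and C9 is an unsubstituted methylene end. The connections as drawn pair C5 with C3, the carbon bearing sulfur, and N4 with C9, the methylene end. The carbon bearing the aryl group and the carbon bearing sulfur are therefore neighbours in the product.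

Following the connections round the product gives a ring of five atoms: C5, N1, N4, C9 and C3, in that sequence. The ring holds the nitrogen-nitrogen double bond N1-N4, flanked by C5 and C9. C9 is a ring methylene with two hydrogens, C5 and C3 each keep one hydrogen and their substituent, and the drawn product defines the configuration at both of these carbons. The formal charges of the diazo group are absent from the product. The methoxy group and the methyl group on sulfur lie outside the list of bonds that change.

At the transition state the reacting atoms form a ring of five atoms. How far along the path from the complex of the two partners to the product have C5-C3 and N4-C9 come at that point?

At B3LYP-D3(BJ)/def2-SVP in the gas phase: electronic energies, counted from the complex of the two partners; a bond's progress is the share made of its change in Wiberg bond order between the path's two ends. 20.8 kcal/mol is the barrier, -21.3 kcal/mol the reaction energy. At the saddle point C5-C3 measures 2.23 Å (bond order 0.35) and N4-C9 measures 2.20 Å (bond order 0.36). There the two forming bonds have come 36% of their way on the mean; in its class, 657 steps computed alike, the median is 34% and eight of ten lie between 27% and 39%: this step lies inside that span. Cut in two at their median reaction energy, -23.3 kcal/mol, these steps part so: the more downhill half has its saddle points at a median of 32%, the other half at 37%: in this class the bonds have come less far at the saddle points of the more downhill steps; this step is of the less downhill half. Three classes computed alike, in the order of their median reaction energies, each with that median and with the median of how far the bonds have come at its saddle points: 258 steps of the kind a 1,3-dipolar cycloaddition of an azomethine ylide to an alkene: -43.0 kcal/mol, 27%; this step's own class, 657 steps: -23.3 kcal/mol, 34%; 509 steps of the kind a Cope rearrangement: -2.0 kcal/mol, 49%. On a next step of this step's class allow for 7 points to either side of the class's median: eight of ten or more of its steps lie within that; less far the more downhill that next step is. For steps of this kind the more reliable ωB97M-V/def2-TZVP puts the reaction energy about 8 kcal/mol lower than B3LYP-D3(BJ)/def2-SVP does, which would make it about -29 kcal/mol for this step. At ωB97M-V/def2-TZVP the median reaction energy for this step's class would be about -31 kcal/mol in place of -23.3 kcal/mol. At ωB97M-V/def2-TZVP the median reaction energy for the 1,3-dipolar cycloaddition of an azomethine ylide to an alkene would be about -52 kcal/mol in place of -43.0 kcal/mol.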